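We begin at the drawing: `O=C([C@H]1CCCO1)[N:2]1[CH2:3][CH2:4][N:8]([C:7](NCc2ccccc2)=[S:6])[CH2:1][CH2:5]1`. We enter at the tetrahydrofuran ring, step from its substituted carbon to the carbonyl carbon, and arrive at N2. From N2 we follow C3-C4 to N8, which carries C7, the thiocarbonyl carbon with S6 and a benzylamino arm, then go on along N8-C1 and C1-C5 and back to N2. What happens here is a piperazine ring passing out of its chair. The side groups ride along on the ring nitrogens, and every bond stays intact. A neural network potential named OrbMol v2 yielded the structures and energies.

The forecaster saw a ring like cyclohexane, but with N2 and N8 tied into their neighbouring pi systems and staying nearly flat throughout. Those flat nitrogens were taken to soften the chair and to remove some torsional stiffness, leaving full ethane-like resistance only at C3-C4 and C1-C5, which had to pass through eclipsing. Against that saving, the forecaster counted the cost of keeping the exocyclic planes conjugated as the ring twisted, a little lost resonance, and the press of oxygen and sulfur on neighbouring ring hydrogens. The thiocarbonyl and benzylamino arm were thought to strain C1 and C4 by an amount that changed with puckering. The tetrahydrofuran ring and benzyl group were treated as spectators, free to rotate out of trouble. The saving and the penalties seemed to cancel, which put the barrier at about the carbocyclic value.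

Now we look at what the calculation finds. The ring starts as a chair and ends as a twist-boat. Counting starts at the starting minimum, with gas-phase electronic energy, where nothing else is named. The ring crosses a saddle point 4.4 kcal/mol above the start in electronic energy, and the same crossing carries a free energy barrier of 5.7 kcal/mol at 298 K (low modes after Grimme). A single initial conformer stands behind the barrier. At the far end we compare the minima. The end minus the start is -0.3 kcal/mol in electronic energy, too little to call one the lower. The free energy of the step at 298 K comes to 0.7 kcal/mol. Next we check the forecast's claim about the ring nitrogens. The angle sum at N8 is about 355° in the chair, 356° in the transition state and about 355° in the twist-boat. The departure from flat about N8-C7 is about 10° at the saddle point. We keep the origin of these numbers in view. The potential imitates ωB97M-V/def2-TZVPD. We now hold the forecast up against the barrier on the board. For the barrier in electronic energy the guess was 10.5 kcal/mol, 6.1 kcal/mol too high. That completes the step we set out to follow. The step ends before the opposite chair, which was not computed.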